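Faced with `C[CH:1](C)[NH:6][C:3](C)(C)[CH:2](C)C>>C[C:1](C)=[NH+:6][C-:3](C)C.C[CH2:2]C`, the forecaster judged that the product carrying separated charges would lie very high in energy. The drawing itself is plain. C1 bears H1 and two methyl groups and is bonded to N6. N6 also holds C3, a quaternary carbon with two methyl groups and the isopropyl carbon C2. On the way to the products C1-H1 and C3-C2 break, C2-H1 forms and C1-N6 rises to a double bond. N6 ends with a formal positive charge, C3 with a formal negative charge, and propane leaves as a separate molecule. The reacting atoms C1, N6, C3, C2 and H1 form a ring of five atoms at the transition state.

The forecaster reasoned that nothing would stabilize those separated charges. It reasoned that the step should therefore be strongly endothermic. The forecaster concluded that a product lying so high should force a late transition state with the geometry of the product. The isopropyl fragment was expected to be nearly detached at that point, and C1-H1 was expected to be stretched as well. The forecaster argued that the methyl groups on C1 and C3 would help only a little. It reasoned that making separated charges and breaking a carbon-carbon bond through a cycle of five atoms would together fix the height of the barrier. The forecaster guessed a value for that barrier and for each of the two lengths.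

The calculation now takes over. Unless something else is named, an energy here is an electronic energy at B3LYP-D3(BJ)/def2-SVP in the gas phase, and a barrier is counted from the minimum at the reactant end of the path. The two ends of the path are separated by a reaction energy of 38.3 kcal/mol in electronic energy between the minima at the two ends of the path at B3LYP-D3(BJ)/def2-SVP in the gas phase. Three values describe the climb to the saddle point. Re-evaluating the optimised stationary points gives a barrier of 83.1 kcal/mol in electronic energy above the minimum at the reactant end of the path at M06-2X/def2-TZVP//B3LYP-D3(BJ)/def2-SVP in the gas phase. A second re-evaluation gives a barrier of 83.6 kcal/mol in electronic energy above the minimum at the reactant end of the path at ωB97M-V/def2-TZVP//B3LYP-D3(BJ)/def2-SVP in the gas phase. Last comes a barrier of 72.6 kcal/mol in electronic energy above the minimum at the reactant end of the path at B3LYP-D3(BJ)/def2-SVP in the gas phase. The blind forecast of 70.0 kcal/mol for the barrier in electronic energy above the minimum at the reactant end of the path at B3LYP-D3(BJ)/def2-SVP in the gas phase was 2.6 kcal/mol too low.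

Now the geometry of the saddle point. The path carries the two carbons from a C3-C2 distance of 1.58 Å at the reactant end of the path to a C3-C2 distance of 2.63 Å at the transition state. The forecast of 2.30 Å for C3-C2 was 0.33 Å too short. The migrating hydrogen is carried from a C1-H1 distance of 1.10 Å at the reactant end of the path to a C1-H1 distance of 1.36 Å at the transition state. The forecast of 1.45 Å for C1-H1 was 0.09 Å too long, which counts as a hit. Its new partner has a C2-H1 distance of 1.47 Å, and the far side of the path has a C2-H1 distance of 1.10 Å at the product end of the path. Along the path the bonds change in one stage, and along the path C1-H1 and C2-H1 change together.

The saddle point has a single imaginary frequency of 1360i cm-1. That mode can be divided among the bonds, and of the stretching of the three forming and breaking bonds in the imaginary mode, C2-H1 makes up 52%. For the bond to C1, of the stretching of the three forming and breaking bonds in the imaginary mode, C1-H1 makes up 48%. For the carbon-carbon bond, of the stretching of the three forming and breaking bonds in the imaginary mode, C3-C2 makes up 0%.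

Bond orders are Wiberg bond orders in the IAO basis and charges are IAO charges. The three bonds that form or break stand with C2-H1 with a bond order of 0.43 at the transition state, C3-C2 with a bond order of 0.28 and C1-H1 with a bond order of 0.50. The two bonds to nitrogen show C3-N6 with a bond order of 1.33 and C1-N6 with a bond order of 1.07. Among the charges, the calculation sets C3 with a charge of 0.15 e at the reactant end of the path beside C3 with a charge of 0.10 e at the transition state. At the other end of the breaking bond it sets C2 with a charge of -0.10 e at the reactant end of the path beside C2 with a charge of -0.26 e at the transition state.

Measured against the two ends of the path, C2-H1 stands at 45% of its change in bond order. For the carbon-carbon bond, C3-C2 stands at 70% of its change in bond order. For the bond to C1, C1-H1 stands at 46% of its change in bond order. C3-C2 is further along than C1-H1 at the transition state. The three forming and breaking bonds have made 54% of their change in bond order on average at the transition state. As to where the saddle point lies, the blind forecast that the transition state would be late does not hold: the saddle point is central. B3LYP-D3(BJ)/def2-SVP puts this step's reaction energy too low: on the same geometries ωB97M-V/def2-TZVP gives +49.5 kcal/mol.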